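`CO[C@@H:3]1[C:9](=O)[CH:4]=[C:5]1O[Si](C)(C)C>>CO/[CH:3]=[C:5](/O[Si](C)(C)C)[CH:4]=[C:9]=O`

`CO[C@H:3]1[C:9](=O)[CH:4]=[C:5]1C(C)=O>>CO/[CH:3]=[C:5](/C(C)=O)[CH:4]=[C:9]=O`

The two reactions drawn here belong to one class: read from left to right, each is an electrocyclic ring opening of a cyclobutenone to a vinylketene.

Both the trimethylsiloxy member and the acetyl member start from a four-membered carbon ring that holds a ketone and one double bond. The ring atoms carry the same labels in both. C9 is the ring ketone carbon, C4 carries one hydrogen, and C4-C5 is the ring double bond. C3 is a saturated carbon with one hydrogen and a methoxy group. One bond breaks, C9-C3, and that opens the ring. No new bond appears between atoms that were apart. Along the remaining chain, C5-C3 rises to a double bond, C4-C5 drops to a single bond, and C9-C4 rises to a double bond. The one group that is changed sits on C5: a trimethylsiloxy group joined through its oxygen in the trimethylsiloxy member, and an acetyl group joined through its carbonyl carbon in the acetyl member. C5 is no end of the bond that breaks, but it is bonded directly to C3, which is. Each product is an open chain: C4, C9 and the ketone oxygen make up the ketene end, and C3 keeps its methoxy group at the far end, double-bonded to C5, which keeps the varied group.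

Both levels are asked on one set of geometries, optimised at B3LYP-D3(BJ)/def2-SVP; every barrier below is an electronic energy in the gas phase; both members' barriers are counted from the reactant at its lowest located minimum; no lower barrier is named where the two lie within 1.0 kcal/mol.

At B3LYP/def2-SVP, the trimethylsiloxy member has a barrier of 35.8 kcal/mol and the acetyl member one of 31.4 kcal/mol: the two lie 4.4 kcal/mol apart, and the acetyl member has the lower barrier.

At B3LYP-D3(BJ)/def2-SVP the calculation gives 35.2 kcal/mol for the trimethylsiloxy member and 31.2 kcal/mol for the acetyl member: the two lie 4.0 kcal/mol apart, and the acetyl member has the lower barrier.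

Going from B3LYP/def2-SVP to B3LYP-D3(BJ)/def2-SVP, the barrier of the trimethylsiloxy member moves by -0.6 kcal/mol, that of the acetyl member by -0.2 kcal/mol; the gap, the acetyl member's barrier less the trimethylsiloxy member's, goes from -4.4 kcal/mol to -4.0 kcal/mol: a move of 0.4 kcal/mol.

With 350 pairs of 307 reactions of this class counted, barriers move by 0.6 kcal/mol in the median, gaps by 0.3 kcal/mol, each taken without its sign; in eight of ten pairs the gap moves by 0.7 kcal/mol at most; 221 of the pairs have a gap that is called at B3LYP/def2-SVP: at B3LYP-D3(BJ)/def2-SVP the order is kept in 211 of these, turned round in none and too close to call in 10; this pair is among those counted.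

As for a further pair of this class, take the gap at B3LYP/def2-SVP as the estimate of the gap at B3LYP-D3(BJ)/def2-SVP, usually to within 0.7 kcal/mol; against a gap's 0.3 kcal/mol, a barrier's own median move is 0.6 kcal/mol: twice as much or more; these numbers are on the change of level alone, not on how true either level is.

For this pair the gap's move is 0.4 kcal/mol: within the 0.7 kcal/mol of eight in ten; the pair's order holds: the acetyl member has the lower barrier at B3LYP/def2-SVP and at B3LYP-D3(BJ)/def2-SVP.

How often such an estimate holds was counted on some computed cases of the class; for further cases it may hold less often.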